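Start with what the drawing alone can vouch for. `c1ccc([C:9]2=[CH:3][CH:1]=[CH:4]C2)cc1` is a carbon ring of five atoms with two double bonds, C9-C3 and C1-C4, and a methylene that joins C4 to C9. The phenyl group stands on C9, at one end of the diene, and C4, at the other end, carries only a hydrogen. In `FC[CH:2]=[O:5]` the carbonyl carbon C2 bears the fluoromethyl group and a hydrogen, and O5 is the carbonyl oxygen.

Which end of the diene takes C2, and which takes O5? Two bonds must form, and the drawing allows two pairings. On the ortho paths C9-C2 and C4-O5 form, here for the exo ortho path: `c1ccc([C:9]2=[CH:3][CH:1]=[CH:4]C2)cc1.FC[CH:2]=[O:5]>>FC[C@@H:2]1[C@:9]2(c3ccccc3)C[C@@H:4]([CH:1]=[CH:3]2)[O:5]1`. On the meta paths C4-C2 and C9-O5 form, here for the endo meta path: `c1ccc([C:9]2=[CH:3][CH:1]=[CH:4]C2)cc1.FC[CH:2]=[O:5]>>FC[C@H:2]1[C@@H:4]2C[C@@:9](c3ccccc3)([CH:3]=[CH:1]2)[O:5]1`. Either way C9-C3 and C1-C4 drop to single bonds, C3-C1 rises to a double bond and C2-O5 drops to a single bond. Each pairing comes as an exo and an endo path, four paths from one common start.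

What could be argued from these structures alone? The forecaster reasoned that the phenyl group on C9 would push electron density toward C4. C4 should then attack the carbonyl carbon C2, and O5 should close onto C9 with positive character spread over the phenyl ring. The ortho pairing was expected to build a quaternary centre at C9 and to leave the oxygen on a terminus where it would stabilise nothing. The forecaster expected that both meta paths would have barriers below both ortho paths. The forecaster judged that endo would edge out exo in the meta pairing, with a little contact gained between the carbon-fluorine bond and the ring. In the ortho pairing it reasoned that an endo fluoromethyl group would be jammed against the phenyl group and the ring methylene, so exo should have the lower barrier there, but it was mistaken about the methylene, which lies beside an exo group and away from an endo one.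

Energies are given in electronic energy at ωB97M-V/def2-TZVP//B3LYP-D3(BJ)/def2-SVP in the gas phase and a barrier is counted from the separated molecules, unless something else is named. The blind forecast that the barriers would rise in the order the endo meta path, the exo meta path, the exo ortho path and the endo ortho path does not hold: in rising order of the barrier in electronic energy above the separated molecules at ωB97M-V/def2-TZVP//B3LYP-D3(BJ)/def2-SVP in the gas phase: the endo meta path, 14.7 kcal/mol; the exo meta path, 16.0 kcal/mol; the endo ortho path, 17.7 kcal/mol; the exo ortho path, 19.7 kcal/mol.

What do these barriers rest on in the structures? A sceptic wants the geometries next. On each of the four paths the reacting atoms form a ring of six atoms at the transition state. The optimised structure has lengths of 2.04 Å for C9-C2 and 1.96 Å for C4-O5 at the transition state of the exo ortho path. Next comes lengths of 1.89 Å for C4-C2 and 2.18 Å for C9-O5 at the transition state of the endo meta path. Beside it stands lengths of 1.89 Å for C4-C2 and 2.21 Å for C9-O5 at the transition state of the exo meta path. The remaining path has lengths of 2.03 Å for C9-C2 and 1.94 Å for C4-O5 at the transition state of the endo ortho path.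

Lengths alone leave open how far each saddle point has come, and the terms need fixing here: bond orders are Wiberg bond orders in the IAO basis and charges are IAO charges, at B3LYP-D3(BJ)/def2-SVP. Where does each one stand between the two sides? The transition state is central in all four paths. And on the meta paths, which new bond has come further? At the transition state of the endo meta path, C9-O5 is less advanced than C4-C2, and at the transition state of the exo meta path, C9-O5 is less advanced than C4-C2.

What separates the two meta paths, which share their bonds and differ in which way the fluoromethyl group points? The endo meta path is favoured over the exo meta path, of the paths computed. By how much? In the calculation, the barrier in electronic energy above the separated molecules at ωB97M-V/def2-TZVP//B3LYP-D3(BJ)/def2-SVP in the gas phase of the exo meta path lies 1.3 kcal/mol above that of the endo meta path. With endo held in common across the two pairings, the barrier in electronic energy above the separated molecules at ωB97M-V/def2-TZVP//B3LYP-D3(BJ)/def2-SVP in the gas phase of the endo meta path lies 3.0 kcal/mol below that of the endo ortho path.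

Which atom tells the pairings apart? Take O5, the atom that arrives as a carbonyl oxygen on every path. In rising order of the charge on O5 at the transition state: the exo meta path, -0.51 e, and the endo meta path, -0.50 e, about the same; the exo ortho path, -0.46 e, and the endo ortho path, -0.45 e, about the same. Does the charge on O5 at the transition state go along with the barrier?

Among the four paths, in every pair that differs in both, the lower barrier in electronic energy above the separated molecules at ωB97M-V/def2-TZVP//B3LYP-D3(BJ)/def2-SVP in the gas phase goes with the more negative charge on O5 at the transition state; in two further pairs the barrier differs though that charge does not.

Now the reaction energies. Closing the two bonds gives a reaction energy of -12.4 kcal/mol in electronic energy between the separate, relaxed molecules of the two sides at ωB97M-V/def2-TZVP//B3LYP-D3(BJ)/def2-SVP in the gas phase on the exo ortho path. Next comes a reaction energy of -14.3 kcal/mol in electronic energy between the separate, relaxed molecules of the two sides at ωB97M-V/def2-TZVP//B3LYP-D3(BJ)/def2-SVP in the gas phase on the endo meta path. Beside it stands a reaction energy of -14.1 kcal/mol in electronic energy between the separate, relaxed molecules of the two sides at ωB97M-V/def2-TZVP//B3LYP-D3(BJ)/def2-SVP in the gas phase on the exo meta path. The remaining path has a reaction energy of -11.4 kcal/mol in electronic energy between the separate, relaxed molecules of the two sides at ωB97M-V/def2-TZVP//B3LYP-D3(BJ)/def2-SVP in the gas phase on the endo ortho path. Does the reaction energy go along with the barrier here?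

Among the four paths, in every pair that differs in both, the lower barrier in electronic energy above the separated molecules at ωB97M-V/def2-TZVP//B3LYP-D3(BJ)/def2-SVP in the gas phase goes with the lower reaction energy between the separate, relaxed molecules of the two sides; in two further pairs the barrier differs though the reaction energy does not.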